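Bonds to make and break in `C[C:6]1([CH2:9][NH2:8])CC1NN>>[NH2+:8]=[CH-:9].C[CH:6]1CC1NN`: C6-H9 forms, C9-H9 and C6-C9 break, and C9-N8 rises to a double bond. Sorted by what happens to the bonds, this step stands with steps that start from one molecule, from two public data sets, recomputed alike, in which likewise a carbon-hydrogen bond forms, a carbon-carbon bond breaks, a carbon-hydrogen bond breaks and a carbon-nitrogen single bond becomes a double bond. In the steps of one class the same bonds change and the same ones share an atom; the members have at most 10 non-hydrogen atoms.

Notes on the drawing. The reactant is one neutral molecule, a cyclopropane, so a ring of three carbons, with no formal charges anywhere. C6 is one of the ring carbons and carries a methyl group and an aminomethyl group, which leaves it with no hydrogen of its own. Of its two ring neighbours, one is a plain methylene and the other bears one hydrogen and a hydrazinyl group, two nitrogens in a row attached through one of them. C9 is the carbon of the aminomethyl group: it is bonded to C6, to N8 and to two hydrogens, and H9 is the one of those two that ends on C6. N8 carries two hydrogens. At the saddle point C6, C9 and H9 form a three-membered ring, and N8 lies outside it. The one molecule comes apart into two products. One is a fragment of two heavy atoms, with C9 bearing a single hydrogen and a formal negative charge, double-bonded to N8, which bears two hydrogens and a formal positive charge. In the other, the former H9 stands on C6 where C9 used to be.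

Geometries from B3LYP-D3(BJ)/def2-SVP; on them electronic energies in the gas phase, barriers from the minimum at the reactant end of the path. 73.9 kcal/mol at B3LYP-D3(BJ)/def2-SVP, 81.5 kcal/mol at ωB97M-V/def2-TZVP: this step's barrier moves by +7.6 kcal/mol between the two. Over 94 steps of the class, computed alike, that change has a median of +5.3 kcal/mol; its middle eight tenths run from +0.8 kcal/mol to +9.3 kcal/mol: this step lies inside that span. What to allow for on a next step of this class computed alike: 4.5 kcal/mol around the barrier at B3LYP-D3(BJ)/def2-SVP with the class's median added, as in eight of ten or more of these steps. With nothing added this step's barriers at B3LYP-D3(BJ)/def2-SVP and at ωB97M-V/def2-TZVP lie 7.6 kcal/mol apart; once the median is added the distance is 2.3 kcal/mol (the sum: 79.2 kcal/mol): within the allowance. This step is one of the 94 steps counted.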